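`CO[B:2](OC)[CH2:9][CH:7]=[CH2:4].c1coc([CH:6]=[O:1])n1`

One partner has a boron atom, B2, that bears two methoxy groups and an allyl chain. The chain is attached through its methylene carbon C9, C9 is joined to C7, and C7 carries a double bond to the terminal carbon C4. The other partner is an aldehyde: C6 is double-bonded to O1 and carries one hydrogen, and it is attached to the carbon of a five-membered oxazole ring that lies between the ring oxygen and the ring nitrogen. The step as drawn is `CO[B:2](OC)[CH2:9][CH:7]=[CH2:4].c1coc([CH:6]=[O:1])n1>>CO[B:2](OC)[O:1][C@H:6](c1ncco1)[CH2:4][CH:7]=[CH2:9]`. Reading from left to right, the allyl chain is bound at its other end in the product. C4, a terminal alkene carbon in the reactant, is now bound to C6, and C9, once bound to boron, is now the terminal alkene carbon. Boron has passed from carbon to oxygen: B2 stands on O1 with both methoxy groups still in place, so the product is a borate ester with three oxygens on boron. Two bonds form in this step, C4-C6 and B2-O1, and one breaks, C9-B2. In the same step C7-C9 rises to a double bond, while C4-C7 drops to a single bond. O1-C6 also drops to a single bond, so the aldehyde oxygen becomes an alkoxy oxygen between C6 and boron. C6 then bears four different groups: hydrogen, O1, C4 and the oxazole ring. It is a stereocentre, drawn with one configuration. The oxazole ring and the methoxy groups pass through the step unchanged as drawn. The calculation finds a chair at the saddle point, where the reacting atoms form a ring of six atoms, running from O1 through C6, C4, C7, C9 and B2 back to O1.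

Each number in a solvent rests on single points at the gas-phase geometries, in electronic energy at B3LYP-D3(BJ)/def2-SVP, and is set against the gas phase; the barrier is counted from the complex of the two partners; up to 0.5 kcal/mol counts as about the same. For this chair saddle point the calculation gives a barrier of 7.9 kcal/mol in the gas phase. In acetonitrile the conductor-like model lowers the barrier by 0.4 kcal/mol and SMD lowers it by 0.2 kcal/mol: both count as about the same as in the gas phase. In toluene the conductor-like model lowers the barrier by 0.2 kcal/mol and SMD leaves it unchanged to the tenth of a kcal/mol: both count as about the same as in the gas phase. In the conductor-like model the barrier comes out about the same in acetonitrile and in toluene: 0.2 kcal/mol apart. The charges are IAO charges. The labelled atoms are the aldehyde atoms O1 and C6, the boron atom B2, and the allyl carbons C4, C7 and C9; at them C4-C6 and B2-O1 form, C9-B2 breaks, C7-C9 rises to a double bond, and C4-C7 and O1-C6 drop to single bonds. Signs aside, the labelled atoms bear 0.22 e less charge at the transition state than at the reactant end of the path. Of every 100 steps computed alike whose labelled atoms bear over 0.10 e less charge, signs aside, at the transition state, acetonitrile in the conductor-like model lowers the barrier in 31, leaves it about the same in 35 and raises it in 34: this step is one of the 35 with about the same barrier; in SMD acetonitrile leaves this step's barrier about the same.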